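In `O=[C:8]=[C:9](F)F.FC(F)(F)[C:6]#[C:5]C1CCC1>>O=[C:8]1[C:9](F)(F)[C:5](C2CCC2)=[C:6]1C(F)(F)F` the bonds to be made are C9-C5 and C8-C6, and the drawing marks none for outright cleavage. C9-C8, the carbon-carbon double bond of the ketene `O=[C:8]=[C:9](F)F`, drops to a single bond. C6-C5 is the triple bond of the alkyne `FC(F)(F)[C:6]#[C:5]C1CCC1` and stands as a double bond in `O=[C:8]1[C:6](C(F)(F)F)=[C:5](C2CCC2)[C:9]1(F)F`. C8 keeps its oxygen and C9 keeps its two fluorines, while C6 carries the trifluoromethyl group and C5 the cyclobutyl ring on both sides of the arrow. The new bonds join C9 to C5 and C8 to C6, so these atoms close a ring. The new ring of the product is four-membered. As drawn, from left to right, this step is a [2+2] cycloaddition of a ketene with an alkyne to a cyclobutenone.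

How high is the saddle point between these two ends? From which starting point is that height counted, and how far does the number move when the energy is taken at other levels of theory on the same geometries? And what lies at the end of the path?

For the energies that now enter, unless the sentence names something else, read every energy as electronic energy at ωB97M-V/def2-TZVP on geometries from B3LYP-D3(BJ)/def2-SVP in the gas phase and every barrier as measured from the separated molecules. The calculation gives the step a 7.3 kcal/mol barrier above the separated molecules, in electronic energy at ωB97M-V/def2-TZVP//B3LYP-D3(BJ)/def2-SVP in the gas phase. Its zero is the pair of separated molecules, one possible start for the count. The path itself begins elsewhere, at the minimum where the two molecules form a complex. Against this minimum the same saddle point has an 11.0 kcal/mol barrier above the complex of the two partners, in electronic energy at ωB97M-V/def2-TZVP//B3LYP-D3(BJ)/def2-SVP in the gas phase. How far apart do the two zeros lie at the level of the geometries? Counted from the complex of the two partners the barrier in electronic energy at B3LYP-D3(BJ)/def2-SVP in the gas phase is 6.5 kcal/mol higher than counted from the separated molecules. One caution: in a basis of this size each partner borrows the other's basis functions once the two are close, which lowers the complex and the transition state by a few kcal/mol against the separated molecules (basis-set superposition).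

A further question concerns the method, with every structure left as it stands. With the saddle point and the minima on both sides kept as optimised at B3LYP-D3(BJ)/def2-SVP, the barrier in electronic energy above the separated molecules in the gas phase comes to 2.2 kcal/mol at B3LYP-D3(BJ)/def2-SVP, 5.2 kcal/mol at B3LYP-D3(BJ)/def2-TZVP, 6.1 kcal/mol at M06-2X/6-311+G(d,p), 7.5 kcal/mol at M06-2X/def2-TZVP and 7.3 kcal/mol at ωB97M-V/def2-TZVP. Each of these values can also be read as a shift against the level of the geometries. With B3LYP-D3(BJ)/def2-SVP as the reference, B3LYP-D3(BJ)/def2-TZVP//B3LYP-D3(BJ)/def2-SVP gives a barrier, counted from the separated molecules, that is 3.0 kcal/mol higher, in electronic energy in the gas phase. Next, with B3LYP-D3(BJ)/def2-SVP as the reference, M06-2X/6-311+G(d,p)//B3LYP-D3(BJ)/def2-SVP gives a barrier, counted from the separated molecules, that is 3.9 kcal/mol higher, in electronic energy in the gas phase. Last in this series, with B3LYP-D3(BJ)/def2-SVP as the reference, M06-2X/def2-TZVP//B3LYP-D3(BJ)/def2-SVP gives a barrier, counted from the separated molecules, that is 5.3 kcal/mol higher, in electronic energy in the gas phase.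

Where does the path end, once C9-C5 and C8-C6 stand in `O=C1C(C(F)(F)F)=C(C2CCC2)C1(F)F`? The path closes with a -68.6 kcal/mol reaction energy between the minima at the two ends of the path, in electronic energy at B3LYP-D3(BJ)/def2-SVP in the gas phase. The step has a -70.6 kcal/mol reaction energy between the minima at the two ends of the path, in electronic energy at ωB97M-V/def2-TZVP//B3LYP-D3(BJ)/def2-SVP in the gas phase.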